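`C/[C:5]([N:1]=[N+:6]=[N-:2])=[N:3]\c1ccc(-c2cccc(Cl)c2)cc1`

Start with C5: it carries a methyl group, it is double-bonded to N3, and it holds the azide group through N1. N3 in turn carries the aryl ring, a phenyl ring with a chlorophenyl group opposite the nitrogen. The azide chain runs N1, N6, N2, with N2 as its open end. Drawn out, the step is `C/[C:5]([N:1]=[N+:6]=[N-:2])=[N:3]\c1ccc(-c2cccc(Cl)c2)cc1>>C[c:5]1[n:1][n:6][n:2][n:3]1-c1ccc(-c2cccc(Cl)c2)cc1`. N2 and N3 have to join, and N3-N2 is the new bond. The product has a five-membered ring of one carbon and four nitrogens, with the methyl group on C5 and the aryl ring on N3. As drawn, from left to right, this step is an azide-tetrazole ring closure.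

As a bench chemist I want two numbers from this. How high is the saddle point between these two structures, and where does the product lie against the azide? And if a paper quotes another level, how much do those numbers differ?

The saddle point and the minima on both sides were optimised at B3LYP-D3(BJ)/def2-SVP, and every other level here is a single point on those geometries. The level is B3LYP-D3(BJ)/def2-SVP in the gas phase and the energies are given in electronic energy, unless something else is named; a barrier is counted from the minimum at the reactant end of the path. The calculation puts the ring closure at a 14.2 kcal/mol barrier in electronic energy above the minimum at the reactant end of the path at B3LYP-D3(BJ)/def2-SVP in the gas phase. The two ends of the path are separated by a reaction energy of -11.6 kcal/mol in electronic energy between the minima at the two ends of the path at B3LYP-D3(BJ)/def2-SVP in the gas phase.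

Take the next single point on the same structures. It yields a 12.2 kcal/mol barrier in electronic energy above the minimum at the reactant end of the path at B3LYP-D3(BJ)/6-31G(d)//B3LYP-D3(BJ)/def2-SVP in the gas phase. For the product end, the figure is a reaction energy of -14.9 kcal/mol in electronic energy between the minima at the two ends of the path at B3LYP-D3(BJ)/6-31G(d)//B3LYP-D3(BJ)/def2-SVP in the gas phase. In electronic energy in the gas phase, the change from B3LYP-D3(BJ)/def2-SVP to B3LYP-D3(BJ)/6-31G(d)//B3LYP-D3(BJ)/def2-SVP lowers the barrier, counted from the minimum at the reactant end of the path, by 2.0 kcal/mol.

Then comes another single point. It gives a 12.9 kcal/mol barrier in electronic energy above the minimum at the reactant end of the path at B3LYP/6-31G(d)//B3LYP-D3(BJ)/def2-SVP in the gas phase. The product end stands at a reaction energy of -14.0 kcal/mol in electronic energy between the minima at the two ends of the path at B3LYP/6-31G(d)//B3LYP-D3(BJ)/def2-SVP in the gas phase. In electronic energy in the gas phase, the change from B3LYP-D3(BJ)/def2-SVP to B3LYP/6-31G(d)//B3LYP-D3(BJ)/def2-SVP lowers the barrier, counted from the minimum at the reactant end of the path, by 1.2 kcal/mol.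

Two single points remain. The first of them arrives at a 14.8 kcal/mol barrier in electronic energy above the minimum at the reactant end of the path at PBE0-D3(BJ)/def2-SVP//B3LYP-D3(BJ)/def2-SVP in the gas phase. The same single point has a reaction energy of -16.1 kcal/mol in electronic energy between the minima at the two ends of the path at PBE0-D3(BJ)/def2-SVP//B3LYP-D3(BJ)/def2-SVP in the gas phase. In electronic energy in the gas phase, the change from B3LYP-D3(BJ)/def2-SVP to PBE0-D3(BJ)/def2-SVP//B3LYP-D3(BJ)/def2-SVP moves the barrier, counted from the minimum at the reactant end of the path, by 0.6 kcal/mol, which counts as about the same.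

The last single point brings a 14.8 kcal/mol barrier in electronic energy above the minimum at the reactant end of the path at PBE0-D3(BJ)/def2-TZVP//B3LYP-D3(BJ)/def2-SVP in the gas phase. Its product end comes with a reaction energy of -16.4 kcal/mol in electronic energy between the minima at the two ends of the path at PBE0-D3(BJ)/def2-TZVP//B3LYP-D3(BJ)/def2-SVP in the gas phase. In electronic energy in the gas phase, the change from B3LYP-D3(BJ)/def2-SVP to PBE0-D3(BJ)/def2-TZVP//B3LYP-D3(BJ)/def2-SVP moves the barrier, counted from the minimum at the reactant end of the path, by 0.6 kcal/mol, which counts as about the same.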